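Let us put the step on the board and start with what sits where: `[H]/[N:4]=[N:2]\C.C[CH:8](C)[CH3:9]>>C[C:8](C)=[CH2:9].C[NH:2][NH2:4]`. On the left stand two molecules. In the diazene, N2 carries a methyl group, N4 carries a single hydrogen, and a double bond joins the two nitrogens. In the hydrocarbon, C8 is a tertiary carbon: it carries two methyl groups, the hydrogen H8 and the carbon C9. C9 is itself a methyl carbon, and one of its three hydrogens is H9. So the two hydrogens that travel sit on neighbouring carbons, and the two atoms that receive them are neighbours as well.

The labels on the right tell us what has to happen. N2-H8 forms and N4-H9 forms. H8-C8 breaks and H9-C9 breaks. C8-C9 rises to a double bond, and N2-N4 drops to a single bond. At the transition state the reacting atoms form a ring of six atoms: walk round it through N2, H8, C8, C9, H9 and N4, and we are back at N2.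

What would a forecaster make of this from the structures alone? The forecaster reasoned that there should be one transition state and no intermediate, so that the path would run in one stage. It expected the overall energy change to be close to thermoneutral, and it reasoned that such a transfer should have a central transition state. The forecaster argued that H8-C8 should loosen first, since a bond on a tertiary carbon should be weaker and the two flanking methyl groups should help that carbon. H9-C9 was expected to trail it. The barrier was expected to pay for the distortion of both partners and for the stretching of strong bonds between carbon and hydrogen, with no acid or base to assist.

Now we walk the path from the reactant end, and we fix our terms for the walk. Energies are given in electronic energy at B3LYP-D3(BJ)/def2-SVP in the gas phase, unless something else is named, and a barrier is counted from the complex of the two partners. Bond orders are Wiberg bond orders in the IAO basis and charges are IAO charges.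

We stop at a point where the four bonds to hydrogen can be read side by side, the two that form and the two that break. 49% into the stretch of the path in which the bonds change, the electronic energy at B3LYP-D3(BJ)/def2-SVP in the gas phase stands at 33.7 kcal/mol above the complex of the two partners; N2-H8 is 1.39 Å long (bond order 0.31), N4-H9 is 1.57 Å long (0.18), H8-C8 is 1.25 Å long (0.60), H9-C9 is 1.15 Å long (0.76). Take each travelling hydrogen in that line and compare its distance to its carbon with its distance to its nitrogen.

From here we go on to the top of the climb. Where does the transition state lie? The transition state lies at 59% of the stretch of the path in which the bonds change. The two bonds that break are the pair to compare there: at the transition state, H8-C8 is further along than H9-C9. And the pair that forms: at the transition state, N2-H8 is further along than N4-H9. On its place along the path, the blind forecast that the transition state would be central holds: judged by how far the bond changes have come, the transition state is central.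

How high is that summit? The climb comes out as a barrier of 41.2 kcal/mol in electronic energy above the complex of the two partners at B3LYP-D3(BJ)/def2-SVP in the gas phase. Beside it stands a barrier of 51.6 kcal/mol in electronic energy above the complex of the two partners at ωB97M-V/def2-TZVP//B3LYP-D3(BJ)/def2-SVP in the gas phase. The blind forecast of 38.0 kcal/mol for the barrier in electronic energy above the complex of the two partners at B3LYP-D3(BJ)/def2-SVP in the gas phase came out 3.2 kcal/mol too low.

Do the bonds change together or one after the other? We take the two that break, then the two that form. H8-C8 reaches half of its change at 53% of the stretch of the path in which the bonds change, and H9-C9 reaches half of its change at 61% of that stretch. For the pair on the nitrogens, N2-H8 reaches half of its change at 54% of that stretch, and N4-H9 reaches half of its change at 62% of that stretch. As for the form of the path, the blind forecast that the path would run in one stage holds: along the path the bonds change in one stage. The forecast that H8-C8 would change before H9-C9 along the path has the numbers leaning in its favour: they put H8-C8 ahead, though not by enough on every measure for a firm call.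

Past the summit we read the same four bonds once more, at the last point we have on the stretch where they change. 98% into the stretch of the path in which the bonds change, the electronic energy at B3LYP-D3(BJ)/def2-SVP in the gas phase stands at 18.3 kcal/mol above the complex of the two partners; N2-H8 is 1.02 Å long (bond order 0.87), N4-H9 is 1.03 Å long (0.87), H8-C8 is 1.91 Å long (0.05), H9-C9 is 1.90 Å long (0.06). The point at 98% of that stretch is not the path's end: its energy stands 15.5 kcal/mol above the minimum at the product end of the path. For the whole step we have a reaction energy of 2.8 kcal/mol in electronic energy between the minima at the two ends of the path at B3LYP-D3(BJ)/def2-SVP in the gas phase.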